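Let us begin with what sits on the reacting atoms, and here is the whole step in front of you: `c1coc(C[C:6](Cc2ncco2)=[O+:4][O-:8])n1.C[OH:7]>>C[O:7][C:6](Cc1ncco1)(Cc1ncco1)[O:4][OH:8]`. What do you find on C6? Two methylene groups, one on each side, and each of them carries an oxazole ring. The two arms are identical as drawn. Each oxazole is a five-membered ring, and its methylene group stands on the ring carbon between the ring oxygen and the ring nitrogen. C6 bears no hydrogen of its own. What do you find on O4? It has C6 on one side, joined by a double bond as drawn, and O8 on the other, joined by a single bond. O4 bears a formal plus charge and O8 a formal minus charge, and O8 has no other neighbour. And on the other partner, methanol? O7 carries a methyl group and H7, and nothing else.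

The step drawn here, read from left to right, is a gas-phase addition of the O-H bond of a single water or alcohol molecule across a carbonyl oxide.

Now read the two sides against each other, atom by atom. What has to change? C6-O7 forms, and this joins the alcohol oxygen to the carbon of the carbonyl oxide. O7-H7 breaks. O8-H7 forms, and H7 now stands on the terminal oxygen. Count what the drawing marks: two bonds form and one breaks, all in the same step. C6-O4 drops to a single bond, and O4 stays joined to O8.

What does the product then carry? C6 now has four single bonds: one to O7, one to O4 and one to each of the two methylene groups. O7 keeps its methyl group, and this makes a methoxy group on C6. O4, O8 and H7 form a hydroperoxy group on the same carbon. The formal charges of the left side are gone from the right side. Both oxazole rings stand on the right exactly as they stand on the left, and so do the methylene groups that hold them to C6.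

How far a bond has come means the share that it has made of its change in Wiberg bond order between the path's two ends; energies are electronic, at B3LYP-D3(BJ)/def2-SVP, in the gas phase, counted from the complex of the two partners. The step has a barrier of 8.3 kcal/mol and a reaction energy of -30.0 kcal/mol. At the saddle point C6-O7 measures 2.04 Å (bond order 0.32), O8-H7 measures 1.45 Å (bond order 0.29) and O7-H7 measures 1.08 Å (bond order 0.60). There the three forming and breaking bonds have come 26% of their way on the mean; in its class, 79 steps computed alike, the median is 27% and eight of ten lie between 20% and 32%: this step lies inside that span. Halved at the median of their reaction energies, -31.0 kcal/mol, these steps show a median of 23% at the saddle points of the more downhill half and of 29% in the other half: in this class the bonds have come less far at the saddle points of the more downhill steps; this step is of the less downhill half. Taken class by class, 167 classes computed alike: the classes' saddle points lie at a median of 26% in the third with the most downhill median reaction energies (-107.9 kcal/mol to -35.0 kcal/mol), 39% in the middle third, 51% in the third at the uphill end (-7.8 kcal/mol to +38.4 kcal/mol); this step's class, at -31.0 kcal/mol, belongs to the middle third; for related steps textbooks know this direction, the more downhill the earlier the saddle point, as the Hammond postulate. Eight of ten or more of the steps of this step's class keep within 7 points of its median; allow for as much on a next step of the class; less far the more downhill that next step is.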